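Notes to self on `C=[CH:9][O:4][CH2:3][NH2:5]>>[O:4]=[CH2:3].C=[CH:9][NH2:5]`. The forecaster pictured a four-centre exchange on seeing the structures, and it reasoned that such a tight ring should give poor overlap. What can be read off the drawing: in the reactant `C=[CH:9][O:4][CH2:3][NH2:5]` the oxygen O4 sits between the vinylic carbon C9 and the methylene carbon C3, and C3 carries the amino nitrogen N5. In the products, `[O:4]=[CH2:3]` and `C=[CH:9][NH2:5]`, the nitrogen sits on C9. So N5-C9 forms, C9-O4 breaks, C3-N5 breaks, and C3-O4 rises to a double bond. The reacting atoms C3, O4, C9 and N5 form a ring of four atoms at the transition state.

Now the forecast's reasoning toward its guesses. The forecaster argued that the nitrogen lone pair would have to approach C9 from roughly the same side from which the oxygen departs. It reasoned that the developing carbonyl on C3 could not yet deliver its whole stabilisation at that stage. The forecaster thought the amino group should help somewhat as a nucleophile toward the vinylic carbon, and it thought the ether oxygen should serve as a reasonable leaving group once the carbonyl begins to form. The forecaster concluded that no cyclic arrangement with good alignment would be available, so it expected a costly step. On the energy balance, the forecaster reasoned that the new carbonyl should roughly offset the lost ether and amine bonds. It inferred that the transition state should therefore be central. For the geometry, the forecaster expected C3-N5 to be stretched beyond a normal single bond, and it expected the forming N5-C9 contact to be somewhat longer again.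

The RGD1 data set reports no path followed from this saddle point at a DFT level; it assigned the saddle point to this reaction with a trained classifier. The saddle point and the energies are the set's: electronic energies at B3LYP-D3/TZVP in the gas phase, each side as the set optimised it, each molecule on its own. Ours, at B3LYP-D3(BJ)/def2-SVP on the set's geometries, are the bond orders (Wiberg, IAO basis) and the IAO charges.

Geometry comes next in these notes. The optimised saddle point has an N5-C9 distance of 1.69 Å at the transition state. On this forming bond, the forecast of 2.10 Å for N5-C9 is 0.41 Å longer than the calculated value. The bond from the methylene carbon to nitrogen appears with a C3-N5 distance of 1.51 Å. The forecast of 2.00 Å for C3-N5 is 0.49 Å longer than the calculated value. For completeness, the third changing contact of the ring shows a C9-O4 distance of 1.74 Å.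

The bond orders give the same ring in another unit. I find N5-C9 with a bond order of 0.66, C9-O4 with a bond order of 0.55 and C3-N5 with a bond order of 0.91. The carbonyl in the making appears as C3-O4 with a bond order of 1.08. Worth keeping side by side: the bond order of C9-O4 at the transition state, 0.55, is smaller than that of C3-N5, 0.91.

Expressed as shares of each bond's change between reactant and product: N5-C9 stands at 56% of its change in bond order at the transition state, and C9-O4 stands at 46% of its change in bond order. For the third bond, C3-N5 stands at 14% of its change in bond order. Two comparisons can be made for this one picture: at the transition state, N5-C9 is further along than C3-N5, and at the transition state, C9-O4 is further along than C3-N5. As an overall figure, the three forming and breaking bonds have made 39% of their change in bond order on average at the transition state. The spread among the bonds is summarised by a synchronicity of 0.69 at the transition state. Regarding where the saddle point sits between the two sides, the blind forecast that the transition state would be central does not hold: this is an early transition state.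

Energies close the notes. The balance between reactant and the two products comes out as a reaction energy of 8.6 kcal/mol. At this level, with the products taken separately, the step lies uphill of the rough balance that the forecaster expected. For the back reaction, formaldehyde plus the enamine face a reverse barrier of 49.5 kcal/mol above the separate products. In the forward direction the calculation gives a barrier of 58.1 kcal/mol above the reactant. As for the height of the climb, the blind forecast of 45.0 kcal/mol for the barrier lies 13.1 kcal/mol under the calculated value.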